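What is the first structure, as drawn? It is `CC(=O)C(C)(C)C(N)O`, and with labels on the atoms that take part it reads `CC(C)([C:5](=[O:2])[CH3:6])[CH:4](N)[OH:10]`. A central carbon holds two methyl groups and two further arms. One arm is an acetyl group: C5 is double-bonded to O2 and carries the methyl carbon C6. The second arm is C4, which carries an amino group, the hydrogen H4 and a hydroxyl group made of O10 and Ha. The drawing has no ring and no formal charge.

What are the labels worth, and what differs between the two ends of this chain of steps? Labels run through the whole chain; which of several like atoms carries a label into the next step is our convention and no finding. From the first structure to the last, by the labels: C5-H4 and C6-C4 are there at the end and were not at the start; C4-H4 and C5-C6 were there at the start and are not at the end; O2-Ha forms and breaks again on the way; O10-Ha breaks and forms again on the way.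

Several questions remain. Which atoms change partners in each step? What molecule stands in the middle? How far has each bond come at each saddle point, and how high is each barrier?

What changes in the first step? In step 1 C5-H4 and O2-Ha form and C4-H4 and O10-Ha break. H4 is on C4 in the reactant and on C5 in the product. Ha is on O10 in the reactant and on O2 in the product. In the drawings C5-O2 drops to a single bond and C4-O10 rises to a double bond.

What molecule does that give? It is `CC(O)C(C)(C)C(N)=O`, with labels `CC(C)([CH:5]([OH:2])[CH3:6])[C:4](N)=[O:10]`. The former ketone carbon C5 is now the carbon of a secondary alcohol: it bears the former H4, the hydroxyl group of O2 and Ha, and the methyl carbon C6. C4 is now the carbon of a primary amide, double-bonded to O10 and bonded to the amino group. The central carbon and its two methyl groups keep their places.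

What does the saddle point of this step look like? The reacting atoms C4, H4, C5, O2, Ha and O10 form a ring of six atoms there. The optimised geometry has 1.50 Å for C5-H4 and 1.55 Å for O2-Ha and 1.61 Å for C4-H4 and 1.03 Å for O10-Ha at the saddle point of step 1.

How far has each bond come in that picture? A word on the measures: the charges are IAO charges and the bond orders are of Wiberg's kind, in the IAO basis, at B3LYP-D3(BJ)/def2-SVP on the data set's geometries. For the hydrogen between the two carbons the calculation finds a C5-H4 bond order of 0.43 at the saddle point of step 1 and a C4-H4 bond order of 0.36. For the hydrogen between the two oxygens there are an O2-Ha bond order of 0.20 and an O10-Ha bond order of 0.65. The two carbon-oxygen bonds come out with a C4-O10 bond order of 1.19 and a C5-O2 bond order of 1.44.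

How high is the barrier? A barrier counts from the molecule before its step, optimised on its own, and stands, like every energy here, at B3LYP-D3/TZVP in the gas phase; all are electronic energies, without zero-point or thermal corrections. The RGD1 data set reports no path followed from any of these saddle points at a DFT level: it tied each to its reaction by a trained classifier; the energies, at B3LYP-D3/TZVP, are the set's; the bond orders and charges, at B3LYP-D3(BJ)/def2-SVP on its geometries, are ours. The climb comes out as a barrier of 48.4 kcal/mol for step 1. Between the two sides stands a reaction energy of -13.7 kcal/mol for step 1.

What changes in the second step? In step 2 C6-C4 and O10-Ha form and C5-C6 and O2-Ha break. The methyl carbon C6 is on C5 in the reactant and on C4 in the product. Ha is on O2 in the reactant and on O10 in the product. In the drawings C5-O2 rises to a double bond and C4-O10 drops to a single bond.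

What molecule does that give? It is `CC(N)(O)C(C)(C)C=O`, with labels `CC(C)([CH:5]=[O:2])[C:4](N)([OH:10])[CH3:6]`. C5 bears the former H4 and is an aldehyde carbon, double-bonded to O2. C4 has four single bonds: to the amino group, to the hydroxyl group of O10 and Ha, to the methyl carbon C6 and to the central carbon. The amide group of the reactant is gone from the drawing.

What does the saddle point of this step look like? Here too the reacting atoms form a ring of six atoms: C4, C6, C5, O2, Ha and O10. The geometry shows 2.29 Å for C6-C4 and 1.01 Å for O10-Ha and 2.24 Å for C5-C6 and 1.64 Å for O2-Ha at the saddle point of step 2.

How is the methyl carbon held there, and how is Ha? C6 has a C6-C4 bond order of 0.33 and a C5-C6 bond order of 0.36. Ha has an O10-Ha bond order of 0.69 and an O2-Ha bond order of 0.16. For the carbon-oxygen bonds the computed values are a C5-O2 bond order of 1.57 and a C4-O10 bond order of 1.20.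

How high is this barrier? The computed energies give a barrier of 71.1 kcal/mol for step 2. The two sides differ by a reaction energy of 19.3 kcal/mol for step 2. In the other direction there is a reverse barrier of 51.8 kcal/mol for step 2.

What may be said of the two steps laid end to end? No number here says that a molecule would take this road. Each step stands in the data set as an entry of its own, and we have laid them end to end: one entry's product is the next entry's reactant, and its energies in the two entries agree within 0.05 kcal/mol.

What surrounds the molecule in the middle? This group is about the barriers on either side of it and about the top of the chain. The profile shows the product of step 1 lying 13.7 kcal/mol below the starting molecule. From the product of step 1 the way back is lower than the way on: 62.2 kcal/mol back over step 1's saddle point, 71.1 kcal/mol on over step 2's. The highest point of this chain is the saddle point of step 2, 57.4 kcal/mol above the starting molecule. The largest barrier, 71.1 kcal/mol, is step 2's, and no rise to a later saddle point is larger: judged by electronic energy, step 2 is the slowest step of this chain.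

Where does this road stop, and how is the height of its second saddle point put together? This group is about the final structure and about one addition. The end of this chain lies 5.6 kcal/mol above the starting molecule. Step 2's barrier, 71.1 kcal/mol, is counted from the product of step 1, which lies 13.7 kcal/mol below the starting molecule: so the saddle point of step 2 lies 57.4 kcal/mol above the starting molecule.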